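Read from the drawing, `CC(=O)[CH:1]=[N+:7]=[N-:3].CC(C)(C)[C:6]#[C:4]C>>CC(=O)[C@@H:1]1[N:7]=[N:3][C:6](C(C)(C)C)=[C:4]1C` places an acetyl group and a hydrogen on C1, a methyl group on C4 and a tert-butyl group on C6. As drawn, from left to right, this step is a 1,3-dipolar cycloaddition of a diazo compound to an alkyne. In the diazo compound the chain runs from C1 through N7 to the terminal N3, with a formal positive charge on N7 and a formal negative charge on N3. The alkyne offers its triple bond C4-C6, with a different group at each end. Two bonds form: C1-C4 joins the carbon with the acetyl group to the carbon with the methyl group, and N3-C6 joins the terminal nitrogen to the carbon with the tert-butyl group. C1-N7 drops to a single bond, and C4-C6 is drawn as a double bond on the product side. The product holds a new five-membered ring without formal charges, in which C1 is a stereocentre bearing the hydrogen, the acetyl group, N7 and C4. Geometries from B3LYP-D3(BJ)/def2-SVP; on them electronic energies in the gas phase, barriers from the complex of the two partners. Between M06-2X/def2-TZVP and ωB97M-V/def2-TZVP this step's barrier moves by -2.0 kcal/mol: from 27.4 kcal/mol to 25.4 kcal/mol. The class's own record, 54 steps computed alike: a median move of -1.5 kcal/mol, eight of ten from -2.1 kcal/mol to -1.1 kcal/mol: this step lies inside that span. The class's median added to the barrier at M06-2X/def2-TZVP estimates the barrier at ωB97M-V/def2-TZVP for a next step computed alike, 0.6 kcal/mol being the allowance: of the steps counted, eight of ten or more bear that out. With nothing added this step's barriers at M06-2X/def2-TZVP and at ωB97M-V/def2-TZVP lie 2.0 kcal/mol apart; the sum with the median is 25.9 kcal/mol, 0.5 kcal/mol the distance left: within the allowance. This step does not belong to the 54 steps counted.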